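I start with what is drawn. The reactant is `C1C[CH:2]([C:4]#[N:7])C1`. C2 is a ring carbon of a four-membered carbon ring. It carries one hydrogen and the cyano group. C4 is the cyano carbon, joined to C2 on one side and triply bonded to N7 on the other. The product is `C1C[CH:2]([N+:7]#[C-:4])C1`. There the same two atoms hang on the ring the other way round. N7 carries a formal positive charge and C4, now terminal, a formal negative one.

I list the bonds. C4-C2 breaks. N7-C2 forms. The triple bond of the migrating unit is drawn triple on both sides. C2, C4 and N7 are the reacting atoms, so the transition state contains a ring of three atoms.

What would one expect from this alone? The forecaster pictured the ring carbon sliding across the triple bond through a triangular arrangement, and it reasoned that such a shift should have one saddle point without an intermediate. The forecaster reasoned that the bond to carbon would have to be given up to a large extent while the bond to nitrogen was still to be gained, so it expected the carbon-carbon cleavage to come ahead of the nitrogen bonding. The forecaster argued that this cost would make the barrier large, and it thought a secondary ring carbon might ease it somewhat by bearing partial positive charge. The forecaster assumed the product to lie above the reactant in energy, so it expected a late transition state.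

Now I walk the path. I fix my conventions: unless something else is named, an energy here is an electronic energy at B3LYP-D3(BJ)/def2-SVP in the gas phase, and a barrier is counted from the minimum at the reactant end of the path. Also, by bond order is meant the Wiberg bond order in the IAO basis, by charge the IAO charge.

I pick a point on the way up and look at the triangle. How far is N7 from C2 there, and what is left of the old bond? The calculation gives a clear reading: 27% into the stretch of the path in which the bonds change, the electronic energy at B3LYP-D3(BJ)/def2-SVP in the gas phase stands at 60.3 kcal/mol above the minimum at the reactant end of the path; N7-C2 is 2.01 Å long (bond order 0.25), C4-C2 is 1.69 Å long (0.73).

Next I want the top. The calculation places it plainly: the transition state comes at 41% of the stretch of the path in which the bonds change. The climb to it comes out as a 63.8 kcal/mol barrier in electronic energy above the minimum at the reactant end of the path at B3LYP-D3(BJ)/def2-SVP in the gas phase. On the same geometries the calculation also gives a 58.4 kcal/mol barrier in electronic energy above the minimum at the reactant end of the path at ωB97M-V/def2-TZVP//B3LYP-D3(BJ)/def2-SVP in the gas phase. On the height, the blind forecast of 58.0 kcal/mol for the barrier in electronic energy above the minimum at the reactant end of the path at B3LYP-D3(BJ)/def2-SVP in the gas phase came out 5.8 kcal/mol too low. On the position of the top, the blind forecast that the transition state would be late does not hold: judged by how far the bond changes have come, the transition state is central.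

Now the two bonds, each by its own midpoint. For the new bond, N7-C2 reaches half of its change at 49% of the stretch of the path in which the bonds change. For the old bond, C4-C2 reaches half of its change at 40% of that stretch. On the sequence, the blind forecast that C4-C2 would change before N7-C2 along the path has the numbers leaning for it: they put C4-C2 ahead, though not by enough on every measure for a firm call.

I go on to the product end and look at the same two distances again. According to the calculation, 98% into the stretch of the path in which the bonds change, the electronic energy at B3LYP-D3(BJ)/def2-SVP in the gas phase stands at 37.1 kcal/mol above the minimum at the reactant end of the path; N7-C2 is 1.47 Å long (bond order 0.92), C4-C2 is 2.29 Å long (0.06).

One question is left, the number of stages between the two ends. On that, the blind forecast that the path would run in one stage holds: the path has a single stage.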